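`O=c1o[cH:7][cH:9][cH:2][c:8]1F.C[C:1]#[C:5]C=O`

Two new bonds have to be made, C8-C5 and C7-C1, and the bonds to give way are parts of multiple bonds: `O=c1o[cH:7][cH:9][cH:2][c:8]1F.C[C:1]#[C:5]C=O>>C[C:1]1=[C:5](C=O)[C@:8]2(F)C(=O)O[C@H:7]1[CH:9]=[CH:2]2`. The step drawn here, read from left to right, is a Diels-Alder reaction of a 2-pyrone with an alkyne. The pyrone on the left is a six-membered ring with one oxygen atom in it and a carbonyl group next to that oxygen. C7 is the ring carbon on the far side of the oxygen and carries a hydrogen. C8 is the ring carbon beside the carbonyl carbon and carries the fluorine. C9 and C2 lie between them, each with a hydrogen. The alkyne is a chain of four carbons: C1 bears a methyl group and C5 bears an aldehyde group. Drawn with localised bonds, the pyrone has C8-C2 and C9-C7 as double bonds, and both drop to single bonds. C2-C9 rises to a double bond, and C5-C1 drops to a double bond. On the right stands one molecule, a bridged lactone. C8 and C7 are its bridgeheads, linked by three bridges of two atoms each: C5 and C1, C2 and C9, and the carbonyl carbon with the ring oxygen. The aldehyde group sits on the bridge carbon bonded to C8, the carbon bearing fluorine, and the methyl group on the bridge carbon bonded to C7. One set of geometries, optimised at B3LYP-D3(BJ)/def2-SVP, serves both levels; reaction energies are differences between the separate, relaxed molecules of the two sides; all energies are electronic energies in the gas phase. From B3LYP-D3(BJ)/def2-SVP to B3LYP-D3(BJ)/def2-TZVP this step's reaction energy goes from -39.6 kcal/mol to -31.4 kcal/mol; the shift is +8.2 kcal/mol. Within the class, over 389 counted steps, the median shift is +7.0 kcal/mol and eight of ten fall between +6.3 kcal/mol and +8.0 kcal/mol; among those counted, this step lies over that span. For a further step of this class, its reaction energy at B3LYP-D3(BJ)/def2-SVP plus 7.0 kcal/mol stands for the one at B3LYP-D3(BJ)/def2-TZVP, allowing 1.0 kcal/mol (how far the span above reaches from its median); the margin tells how well the one level can stand in for the other in this class, not how accurate either is. On this step: -39.6 kcal/mol plus 7.0 kcal/mol gives -32.6 kcal/mol; the value computed at B3LYP-D3(BJ)/def2-TZVP is -31.4 kcal/mol; 1.2 kcal/mol apart, outside the margin. With the geometries unchanged, a better level, ωB97M-V/def2-TZVP, gives this step a reaction energy of -41.2 kcal/mol.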